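In `C[C:8](N)([NH:6]C(=O)O)[CH3:4]>>C/[C:8](N)=[N:6]/C(=O)O.[CH4:4]`, the bond C4-H6 has to be made, and the bonds N6-H6 and C8-C4 have to be broken. What is called its class here: steps of two public data sets, computed anew, whose bonds form, break and change in order between the same elements and in the same pattern as this one's.

What is the reactant? It is one molecule, `C[C:8](N)([NH:6]C(=O)O)[CH3:4]`, a carbamic acid whose nitrogen N6 stands on the carbon C8. C8 has four single bonds: to the methyl carbon C4, to a second methyl group, to an amino group and to N6. It bears no hydrogen. N6 has three single bonds: to C8, to H6 and to the carbon of a carboxyl group, which carries a carbonyl oxygen and a hydroxyl group.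

Where does the hydrogen go? H6 starts on N6 and ends on C4. C4 has three hydrogens of its own as drawn. With C4-H6 formed and C8-C4 broken, C4 and its four hydrogens make up methane, `C`. One molecule thus gives two.

What is new in the other product? C8-N6 rises to a double bond, and that bond defines `C/[C:8](N)=[N:6]/C(=O)O`. C8 now bears the remaining methyl group and the amino group. N6 now bears the carboxyl group and no hydrogen. As drawn, the bonds within the carboxyl group and the amino group stay as they were in the reactant.

Which atoms take part at the saddle point? There the reacting atoms C8, C4, H6 and N6 form a ring of four atoms.

Geometries from B3LYP-D3(BJ)/def2-SVP; on them electronic energies in the gas phase, barriers from the minimum at the reactant end of the path.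

This step's barrier is 88.2 kcal/mol at M06-2X/def2-TZVP and 87.3 kcal/mol at ωB97M-V/def2-TZVP: it moves by -0.9 kcal/mol. The class's own record, 175 steps computed alike: a median move of -0.5 kcal/mol, eight of ten from -2.0 kcal/mol to +0.7 kcal/mol: this step lies inside that span. Between M06-2X/def2-TZVP and ωB97M-V/def2-TZVP the class's median move is small, -0.5 kcal/mol: on a next step of this class computed alike it is the allowance that counts: 1.5 kcal/mol around the barrier at M06-2X/def2-TZVP with the median added, as in eight of ten or more of these steps. This step's own sum, 87.7 kcal/mol, misses its barrier at ωB97M-V/def2-TZVP by 0.4 kcal/mol: within the allowance; taken as it is, the barrier at M06-2X/def2-TZVP misses that at ωB97M-V/def2-TZVP by 0.9 kcal/mol; this step is itself among the 175 steps counted.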